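When one hydrogen crosses a single carbon-carbon bond in this molecule, how far apart do the barriers to the two alkene geometries lie?

Let us put the starting structure on the board: `c1ccc(O[CH2:4][C:1][Cl:9])cc1`. We read it from the ring outward. A phenyl ring carries an oxygen, and the oxygen carries C4. C4 holds two hydrogens, one of them named H4. Next to C4 stands C1, and C1 has just two bonds drawn to it, one to C4 and one to Cl9.

Now we write the two arrows, one beneath the other. The E-alkene path is `c1ccc(O[CH2:4][C:1][Cl:9])cc1>>c1ccc(O/[CH:4]=[CH:1]/[Cl:9])cc1`, and the Z-alkene path is `c1ccc(O[CH2:4][C:1][Cl:9])cc1>>c1ccc(O/[CH:4]=[CH:1]\[Cl:9])cc1`. Comparing the two lines, we find one set of bond changes on both. H4-C1 forms and H4-C4 breaks. C4-C1 rises to a double bond. The hydrogen starts on one carbon and ends on its neighbour, and the oxygen stays on C4 while the chlorine stays on C1.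

The paths go by different names because of the products. On the first line we get `Cl/C=C/Oc1ccccc1`, with oxygen and chlorine on opposite sides of the new double bond. On the second we get `Cl/C=C\Oc1ccccc1`, with the two on one side.

That leaves us with open questions, and we take them one at a time. How does H4 travel on each path? How high is each barrier? And what do the two transition states look like when we set them next to each other?

We begin with the moving hydrogen, and for the atoms and bonds we now turn to, the charges are IAO charges and the bond orders are of Wiberg's kind, in the IAO basis, at B3LYP-D3(BJ)/def2-SVP. A hydrogen in transit gives us two bonds to watch at once. Has the breaking bond gone further than the forming one, or is it the other way round? We follow the E-alkene path up to its transition state, where H4-C4 and H4-C1 are about equally far along at the E-alkene transition state. Then we do the same for the other line, and here H4-C4 and H4-C1 are about equally far along at the Z-alkene transition state.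

Where do these transition states stand on the way from reactant to product? The calculation places them clearly: the transition state is early in both paths.

Now for the heights. For these, energies are given in electronic energy at ωB97M-V/def2-TZVP//B3LYP-D3(BJ)/def2-SVP in the gas phase, unless something else is named, and a barrier is counted from the reactant at its lowest located minimum. Both arrows leave from one structure, which lets us write the two barriers straight next to each other. Going from the Z-alkene path to the E-alkene path raises the barrier in electronic energy above the reactant at its lowest located minimum at ωB97M-V/def2-TZVP//B3LYP-D3(BJ)/def2-SVP in the gas phase by 5.2 kcal/mol, from 6.8 kcal/mol to 12.0 kcal/mol. With that on the board, the Z-alkene path is favoured over the E-alkene path, of the paths computed.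

Let us lay the two transition states side by side, starting again with the moving hydrogen. The two paths are about the same in the share of its change in bond order that H4-C1 has made, the share of its change in bond order that H4-C4 has made and the charge on H4, all at the transition state.

Next come the two carbons of the new double bond. For the E-alkene path we write down a charge of 0.04 e on C4 at the E-alkene transition state and a charge of -0.29 e on C1. Beside them on the board go a charge of 0.02 e on C4 at the Z-alkene transition state and a charge of -0.27 e on C1.

What about the right-hand side of each arrow, the two products themselves? Here the reaction energy in electronic energy between the separate, relaxed molecules of the two sides at ωB97M-V/def2-TZVP//B3LYP-D3(BJ)/def2-SVP in the gas phase on the Z-alkene path, -58.1 kcal/mol, and that on the E-alkene path, -57.4 kcal/mol, are about the same.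

One entry remains, from the method behind the optimised structures, and the board can hold it beside the earlier pair: the barrier in electronic energy above the reactant at its lowest located minimum at B3LYP-D3(BJ)/def2-SVP in the gas phase on the E-alkene path, 11.9 kcal/mol, is higher than that on the Z-alkene path, 7.7 kcal/mol.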